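`C[C:11]1=[CH:8][CH2:6][C:7](Cc2ccccc2)=[CH:10][CH2:1]1`

H6-H1 has to be made, and H6-C6 and C1-H1 have to be broken, on the way through `C[C:11]1=[CH:8][CH2:6][C:7](Cc2ccccc2)=[CH:10][CH2:1]1>>C[c:11]1[cH:8][cH:6][c:7](Cc2ccccc2)[cH:10][cH:1]1.[H][H]`.

As drawn, from left to right, this step is a loss of dihydrogen from a cyclohexa-1,4-diene to an arene.

What is the reactant? `C[C:11]1=[CH:8][CH2:6][C:7](Cc2ccccc2)=[CH:10][CH2:1]1` is a six-membered carbon ring whose atoms run in the sequence C11, C8, C6, C7, C10, C1. C8-C11 and C10-C7 are its two double bonds. C6 and C1 are its two saturated ring atoms, and they stand opposite each other in the ring. Each carries two hydrogens: C6 holds H6 and one unnamed hydrogen, and C1 holds H1 and one unnamed hydrogen.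

What sits at the other ring atoms? C11 bears a methyl group and C7 a benzyl group, and C8 and C10 bear one hydrogen each. The methyl group and the benzyl group stand opposite each other on the ring, and none of their bonds is among those that change.

Where does the dihydrogen come from? H6 leaves C6 and H1 leaves C1, and the new bond H6-H1 joins these two atoms in `[H][H]`.

What becomes of the ring bonds? C6-C8, C6-C7, C11-C1 and C1-C10, single in the reactant, gain double-bond character. C8-C11 and C10-C7, double in the reactant, become ring bonds of the same kind.

What is new in the product? `C[c:11]1[cH:8][cH:6][c:7](Cc2ccccc2)[cH:10][cH:1]1` has a benzene ring in place of the diene ring, and C6 and C1 now bear one hydrogen each.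

On geometries from B3LYP-D3(BJ)/def2-SVP throughout: electronic energies in the gas phase, with barriers from the reactant at its lowest located minimum.

At M06-2X/def2-TZVP this step's barrier is 51.7 kcal/mol, at ωB97M-V/def2-TZVP 51.0 kcal/mol: a move by -0.7 kcal/mol.

Among the 73 steps of its class computed alike the median move is -0.7 kcal/mol; between -0.9 kcal/mol and -0.4 kcal/mol lie eight of ten: this step lies inside that span.

Add the class's median to a barrier at M06-2X/def2-TZVP: in eight of ten or more of these steps the sum lay within 0.3 kcal/mol of the barrier at ωB97M-V/def2-TZVP; on a next step of the class allow for as much.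

On this step itself 51.7 kcal/mol with the median added gives 51.0 kcal/mol, 0.0 kcal/mol from the 51.0 kcal/mol at ωB97M-V/def2-TZVP: within that allowance; taken as it is, the barrier at M06-2X/def2-TZVP misses that at ωB97M-V/def2-TZVP by 0.7 kcal/mol; this step is one of the 73 steps counted.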